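Begin with what sits on the reacting atoms, and read it from the drawing: `C[N:8]1[C:7](=[O:10])[C:2](=[O:9])[CH:3]=[C:5]1c1cccc(F)c1>>C/[N:8]=[C:5](\c1cccc(F)c1)[CH:3]=[C:2]=[O:9].[C-:7]#[O+:10]`. As drawn, from left to right, this step is a loss of carbon monoxide from a pyrrole-2,3-dione to an imidoylketene.

What do you see around N8? It carries a methyl group and has two ring neighbours, the carbonyl carbon C7 and the alkene carbon C5. C5 bears an aryl group, a phenyl ring with one fluorine meta to the bond to C5. C3 carries one hydrogen and stands between C5 and the ketone carbon C2. And C7? It is bonded to N8, C2 and O10: an amide carbonyl joined directly to a ketone carbonyl. The reactant has a five-membered ring made of N8, C7, C2, C3 and C5.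

Which bonds must go? Two break: N8-C7 and C7-C2. Both belong to C7, which leaves with O10 as carbon monoxide. In that small product, C7-O10 is drawn as a triple bond, with a formal negative charge on C7 and a formal positive charge on O10. What remains is an open chain. N8-C5 rises to a double bond, and an imine unit appears between N8 and C5. C3-C5 drops to a single bond. C2-C3 rises to a double bond, and C2 is the central carbon of the ketene unit, with O9 at its end.

Barriers are heights above the reactant at its lowest located minimum; a solvent model enters by single points alone, on the geometries optimised in the gas phase; barriers are told in electronic energy, at B3LYP-D3(BJ)/def2-SVP. This step's barrier is 45.1 kcal/mol in the gas phase and 50.5 kcal/mol in a conductor-like polarizable continuum model of acetonitrile: the change of medium shifts the barrier by +5.4 kcal/mol. With 245 steps of this class counted, this change of medium moves the barrier by +5.1 kcal/mol in the median; +4.0 kcal/mol to +6.0 kcal/mol covers eight of ten steps; this step belongs to those counted and lies within that span. Where a further step of this class comes in, the barrier in the conductor-like model of acetonitrile is estimated as the one in the gas phase plus 5.1 kcal/mol, in most cases within 1.1 kcal/mol (so far does the span reach from its median); the margin takes up the spread of the shift: how near a continuum model comes to a real solvent is another matter. For the step at hand, 45.1 kcal/mol plus 5.1 kcal/mol gives 50.2 kcal/mol, while the conductor-like model of acetonitrile gives 50.5 kcal/mol, and that leaves 0.3 kcal/mol, inside the margin; had nothing been added, 5.4 kcal/mol would lie between the two.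

How often such an estimate holds was counted on some computed cases of the class; for further cases it may hold less often.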